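The bonds to make and break in `CCOC(=O)/[C:9]([CH3:5])=[CH:4]/[C:1](C)=[O:8]>>CCOC(=O)[C:9](=[CH2:5])/[CH:4]=[C:1](/C)[OH:8]`: H5-O8 forms and H5-C5 breaks. H5 sits on C5, the methyl carbon attached to C9, and O8 is the carbonyl oxygen on C1. Walking along the chain gives C5, C9, C4, C1, O8, and H5 has to travel from one end of that chain to the other. The drawn bonds in between change as well: C5-C9 rises to a double bond and C9-C4 drops to a single bond, while C4-C1 rises to a double bond and C1-O8 drops to a single bond. The ethyl ester on C9 and the methyl group on C1 stay as drawn. The step drawn here, read from left to right, is a [1,5] sigmatropic shift of hydrogen from a methyl group, cis to the carbonyl group, to the oxygen of an enone or enal, giving a dienol.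

The saddle point and the minima on both sides were optimised at B3LYP-D3(BJ)/def2-SVP, and every other level in these notes is a single point on those structures. Open questions for me: how high is the saddle point above the reactant, what does each of the other levels give for it, and what happens to the energy of the product from level to level? Convention for everything below: the level is B3LYP-D3(BJ)/def2-SVP in the gas phase, the energies are given in electronic energy and a barrier is counted from the reactant at its lowest located minimum, unless something else is named.

Moving H5 from C5 to O8 costs a 28.9 kcal/mol barrier at B3LYP-D3(BJ)/def2-SVP in the gas phase, in electronic energy, above the reactant at its lowest located minimum. Now the single points, one level at a time. Next comes a 32.8 kcal/mol barrier at B3LYP/6-31G(d)//B3LYP-D3(BJ)/def2-SVP in the gas phase, in electronic energy, above the reactant at its lowest located minimum. The same basis set as the geometry, with another functional, gives a 27.2 kcal/mol barrier at PBE0-D3(BJ)/def2-SVP//B3LYP-D3(BJ)/def2-SVP in the gas phase, in electronic energy, above the reactant at its lowest located minimum. That basis set with a third functional brings a 31.2 kcal/mol barrier at ωB97X-D/def2-SVP//B3LYP-D3(BJ)/def2-SVP in the gas phase, in electronic energy, above the reactant at its lowest located minimum. The last single point uses both another functional and another basis set. For the saddle point it has a 31.8 kcal/mol barrier at ωB97M-V/def2-TZVP//B3LYP-D3(BJ)/def2-SVP in the gas phase, in electronic energy, above the reactant at its lowest located minimum.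

Now the other end of the path, the dienol against the starting ketone. The geometry's own level has a 4.3 kcal/mol reaction energy at B3LYP-D3(BJ)/def2-SVP in the gas phase, in electronic energy, between the reactant and the product, each at its lowest located minimum. The single points, in the same order, begin with a 9.8 kcal/mol reaction energy at B3LYP/6-31G(d)//B3LYP-D3(BJ)/def2-SVP in the gas phase, in electronic energy, between the reactant and the product, each at its lowest located minimum. Then I note a 3.7 kcal/mol reaction energy at PBE0-D3(BJ)/def2-SVP//B3LYP-D3(BJ)/def2-SVP in the gas phase, in electronic energy, between the reactant and the product, each at its lowest located minimum. The third entry is a 6.0 kcal/mol reaction energy at ωB97X-D/def2-SVP//B3LYP-D3(BJ)/def2-SVP in the gas phase, in electronic energy, between the reactant and the product, each at its lowest located minimum. The list closes with a 6.2 kcal/mol reaction energy at ωB97M-V/def2-TZVP//B3LYP-D3(BJ)/def2-SVP in the gas phase, in electronic energy, between the reactant and the product, each at its lowest located minimum.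

Back to the saddle point, and how far each barrier lies from the one at the level of the geometry, going through the levels in that same order. For the opening single point, from B3LYP-D3(BJ)/def2-SVP to B3LYP/6-31G(d)//B3LYP-D3(BJ)/def2-SVP the barrier, counted from the reactant at its lowest located minimum, rises by 3.9 kcal/mol; both barriers are in electronic energy in the gas phase. Taking the next one, from B3LYP-D3(BJ)/def2-SVP to PBE0-D3(BJ)/def2-SVP//B3LYP-D3(BJ)/def2-SVP the barrier, counted from the reactant at its lowest located minimum, falls by 1.7 kcal/mol; both barriers are in electronic energy in the gas phase. With the third, from B3LYP-D3(BJ)/def2-SVP to ωB97X-D/def2-SVP//B3LYP-D3(BJ)/def2-SVP the barrier, counted from the reactant at its lowest located minimum, rises by 2.3 kcal/mol; both barriers are in electronic energy in the gas phase. And for the last of them, from B3LYP-D3(BJ)/def2-SVP to ωB97M-V/def2-TZVP//B3LYP-D3(BJ)/def2-SVP the barrier, counted from the reactant at its lowest located minimum, rises by 2.9 kcal/mol; both barriers are in electronic energy in the gas phase.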